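How close can someone get to the barrier and the transition state of this rearrangement by reading the structures alone?

Let us start with what the forecaster had in hand. It could see the two structures, the bonds that change, the level, the medium and the question asked. It could see no number of the calculation. Here is the reaction it looked at: `C/[CH:4]=[CH:5]/[CH2:3][O:6]/[CH:9]=[CH:1]/c1ccc(Br)cc1>>C[C@H:4]([CH:5]=[CH2:3])[C@@H:1](c1ccc(Br)cc1)[CH:9]=[O:6]`

The step drawn here, read from left to right, is a Claisen-type [3,3]-sigmatropic rearrangement of an allyl vinyl or allyl aryl ether, sulfide or amine.

Read the drawing slowly, atom by atom. In the reactant, O6 links two carbons. C3 belongs to the butenyl chain, and C9 belongs to the vinyl unit. C1 carries the bromophenyl ring, and C4 carries the methyl group. C1-C4 forms as the new bond, and O6-C3 breaks. Around the ring, C9-O6 and C3-C5 each rise to a double bond, while C1-C9 and C5-C4 each drop to a single bond. The product is therefore an aldehyde, with C9 as its carbonyl carbon. The path in question goes through a boat: at the saddle point, the six atoms of the ring in which the bonds form and break lie roughly as in the boat form of cyclohexane, not as in its chair form.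

Now the forecaster's reasoning. The forecaster reasoned that a boat would suffer eclipsing along the two developing partial bonds. It reasoned that the aryl group on C1 should delocalize the charge or radical character building there, and that this should lower the barrier somewhat. The forecaster expected that gain to offset part of the boat penalty. The forecaster also expected the methyl on C4 and the aryl on C1 to nudge the forming bond a little longer than in the bare system. The forecaster reasoned that the carbon-oxygen bond would be well stretched while the new carbon-carbon bond would still be long. It judged that the transition state would be central overall, with both bonds roughly half made or half broken. From these points the forecaster inferred a barrier and a length for each of the two bonds.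

Now we can go to the calculation, starting with the energies. The setting, unless another is named: free energy (low modes after Grimme, 1 M), ωB97M-V/def2-TZVP//B3LYP-D3(BJ)/def2-SVP, the gas phase, with a barrier measured from the reactant at its lowest located minimum.

The calculation gives a 32.9 kcal/mol barrier at ωB97M-V/def2-TZVP//B3LYP-D3(BJ)/def2-SVP in the gas phase, in free energy (low modes after Grimme, 1 M), above the reactant at its lowest located minimum. The blind forecast of 31.0 kcal/mol for the barrier in free energy (low modes after Grimme, 1 M) above the reactant at its lowest located minimum at ωB97M-V/def2-TZVP//B3LYP-D3(BJ)/def2-SVP in the gas phase turned out 1.9 kcal/mol too low, which counts as a hit.

For the step as a whole, it gives a -12.4 kcal/mol reaction energy at ωB97M-V/def2-TZVP//B3LYP-D3(BJ)/def2-SVP in the gas phase, in free energy (low modes after Grimme, 1 M), between the reactant and the product, each at its lowest located minimum.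

Next, look at the geometry. For the forming bond, the path has a C1-C4 distance of 1.56 Å at the product end of the path and a C1-C4 distance of 2.53 Å at the transition state. The forecast of 2.30 Å for C1-C4 turned out 0.23 Å too short.

The breaking bond runs from an O6-C3 distance of 1.43 Å at the reactant end of the path to an O6-C3 distance of 2.10 Å at the transition state. The forecast of 1.95 Å for O6-C3 turned out 0.15 Å too short, which counts as a hit.

The saddle point itself carries a single imaginary frequency of 300i cm-1. Of the stretching of the two forming and breaking bonds in the imaginary mode, O6-C3 makes up 68%.

To see how far each bond has come, we need one more convention. Charges are IAO charges and bond orders are Wiberg bond orders in the IAO basis, at B3LYP-D3(BJ)/def2-SVP. The two bonds drawn as forming and breaking show a bond order of 0.23 for C1-C4 at the transition state and a bond order of 0.30 for O6-C3. Around the ring stand a bond order of 1.49 for C9-O6 and a bond order of 1.47 for C3-C5. Next come a bond order of 1.40 for C1-C9 and a bond order of 1.48 for C5-C4.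

On the oxygen of the breaking bond, the path has O6 with a charge of -0.31 e at the reactant end of the path and O6 with a charge of -0.43 e at the transition state. Its carbon partner has C3 with a charge of -0.04 e at the reactant end of the path and C3 with a charge of -0.14 e at the transition state.

So how far along is the saddle point? C1-C4 has made 24% of its change in bond order, and O6-C3 has made 68% of its change in bond order. Against the forecast that both bonds would be roughly half made or half broken, C1-C4 is less far along and O6-C3 is further along. Along the path C1-C4 lags behind O6-C3, and the path has a single stage. On average the two forming and breaking bonds stand at 46% of their change in bond order at the transition state. The blind forecast that the transition state would be central holds: this is a central transition state.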